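The bonds to be made and broken can be read off `c1c(C(F)(F)F)cccc1-c1c2SC[C@@H]([C:9]([O-:8])=O)n2c(=O)cc1COc1ccccc1.C[CH2:4][Br:6]>>C1Sc2n(c(=O)cc(COc3ccccc3)c2-c2cc(C(F)(F)F)ccc2)[C@@H]1[C:9](=O)[O:8][CH2:4]C.[Br-:6]`: O8-C4 forms and C4-Br6 breaks. The drawing shows a halide displacement at carbon by a carboxylate. In the substrate, O8 is the carboxylate oxygen that bears the formal negative charge, bonded to C9; in the bromoethane, C4 is the methylene carbon bonded to Br6. In the product, O8 is bonded to both C9 and C4, in an ethyl ester, and the bromine stands apart as bromide, `[Br-:6]`. The formal negative charge lies on O8 on the reactant side and on Br6 on the product side.

How high is the saddle point between these two sides? Is its barrier one number or several, and what does each of them count? One convention covers the numbers here: gas-phase electronic energy is meant, counted from the isolated molecules, if nothing else is said. Behind energies and coordinates stands OrbMol v2 (a neural network potential). This step has a barrier that comes to 2.6 kcal/mol above the separate molecules, in electronic energy. The barrier comes from one starting conformer.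

What happens to that figure when the bare electronic energy gives way to free energy? The low modes enter that free energy after Grimme: each vibration's entropy lies between that of a harmonic oscillator and that of a free rotor, closer to the rotor the softer the vibration, while zero-point energy and enthalpy stay harmonic. The barrier measured from the separate molecules goes up by 14.0 kcal/mol when free energy (298 K and 1 atm, low modes after Grimme) replaces electronic energy. The same saddle point then carries a barrier that comes to 16.6 kcal/mol above the isolated molecules, in free energy.

Does the count have to begin with the two molecules apart? The electronic energy yields a second figure, a barrier that comes to 16.0 kcal/mol above the two partners' complex, in electronic energy. From the partners' complex the electronic barrier is 13.4 kcal/mol higher than from the separated molecules. The free-energy counterpart is a barrier that comes to 16.4 kcal/mol above the two partners' complex, in free energy. The potential imitates ωB97M-V with def2-TZVPD.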